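Student: How high is the barrier for this azide adding to this alkene, and how much does the answer depend on the calculation behind it?

Tutor: Let us take it from the structures, and here is the reaction as drawn: `C=C[N:6]=[N+:5]=[N-:2].NC(=O)[CH:3]=[CH2:1]>>C=C[N:6]1[N:5]=[N:2][CH2:1][C@@H:3]1C(N)=O`. The step drawn here, read from left to right, is a 1,3-dipolar cycloaddition of an azide to an alkene.

Start with what sits on the reacting atoms. The azide, `C=C[N:6]=[N+:5]=[N-:2]`, is vinyl azide: a chain of three nitrogens, N6, N5 and N2, with a vinyl group on N6. N5 carries the formal positive charge and N2 the formal negative charge, and N2 is the open end of the chain, bearing nothing else. The alkene, `NC(=O)[CH:3]=[CH2:1]`, is acrylamide. Its carbon-carbon double bond runs between C3 and C1. C3 bears one hydrogen and the primary amide group, whose carbonyl carbon is bonded directly to C3; C1 is a methylene end with two hydrogens.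

The labels tell which nitrogen meets which carbon. N6, the nitrogen with the vinyl group, meets C3, the carbon with the amide group: N6-C3 forms. N2, the open end of the azide, meets C1, the methylene end: N2-C1 forms. That makes two new bonds in the same step, one at each end of the azide chain. C3-C1 drops to a single bond, and N6-N5 drops to a single bond. The double bond of the vinyl group and the amide group are drawn alike on both sides.

The product, `C=C[N:6]1[N:5]=[N:2][CH2:1][C@@H:3]1C(N)=O`, holds a new five-membered ring of N6, N5, N2, C1 and C3 and has no formal charges. In it, N6 carries the vinyl group, C3 carries the amide group and one hydrogen and is a stereocentre drawn in one configuration, and C1 is a ring methylene.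

The geometries come from B3LYP-D3(BJ)/def2-SVP; the barriers, electronic energies in the gas phase, count from the separated molecules. 12.2 kcal/mol at B3LYP-D3(BJ)/def2-SVP, 15.8 kcal/mol at B3LYP-D3(BJ)/def2-TZVP: this step's barrier moves by +3.6 kcal/mol between the two. Eight of ten of the 443 steps of its class computed alike show a move between +3.4 kcal/mol and +5.3 kcal/mol, with a median of +4.2 kcal/mol: this step lies inside that span. What to allow for on a next step of this class computed alike: 1.1 kcal/mol around the barrier at B3LYP-D3(BJ)/def2-SVP with the class's median added, as in eight of ten or more of these steps. For this step too the sum came within the allowance: 16.4 kcal/mol, 0.6 kcal/mol from its barrier at B3LYP-D3(BJ)/def2-TZVP.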